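`COC(C)(C)[C:1]#[CH:8].C1CO[BH:5]O1`

I start with what the drawing gives me. On one side sits an alkyne: C1 carries a carbon that bears two methyl groups and a methoxy group, while C8 at the far end carries only its own hydrogen. On the other side, B5 sits in a five-membered ring, bonded to the two ring oxygens and to one hydrogen, H5. The reaction as drawn is `COC(C)(C)[C:1]#[CH:8].C1CO[BH:5]O1>>COC(C)(C)/[CH:1]=[CH:8]/[B:5]1OCCO1`.

Reading across the arrow, C8-B5 forms, C1-H5 forms and B5-H5 breaks. The boron ring stays whole. In the product, C8 keeps its hydrogen and carries the boron ring, while C1 carries the former H5 and the carbon with the methoxy group, and a double bond joins these two alkyne carbons. As drawn, from left to right, this step is a hydroboration of an alkyne by a free monomeric borane, boron and hydrogen adding to one side over four centres.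

The saddle point and the minima on both sides were optimised at B3LYP-D3(BJ)/def2-SVP, and the other levels here are single points on those geometries. As somebody who reads such numbers before planning a reaction, I have three questions. How high is the barrier? What does the whole step release? And how far do those two numbers differ from one level to the next?

Unless the sentence names something else, read every energy as electronic energy at B3LYP-D3(BJ)/def2-SVP in the gas phase and every barrier as measured from the separated molecules. The calculation finds a barrier that comes to 28.3 kcal/mol above the separated molecules, in electronic energy at B3LYP-D3(BJ)/def2-SVP in the gas phase. For the whole step, it has a -53.9 kcal/mol reaction energy between the separate, relaxed molecules of the two sides, in electronic energy at B3LYP-D3(BJ)/def2-SVP in the gas phase.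

Now for the single points, one name at a time. The first of them gives a barrier that comes to 28.4 kcal/mol above the separated molecules, in electronic energy at M06-2X/6-31G(d)//B3LYP-D3(BJ)/def2-SVP in the gas phase. The whole step here comes with a -51.9 kcal/mol reaction energy between the separate, relaxed molecules of the two sides, in electronic energy at M06-2X/6-31G(d)//B3LYP-D3(BJ)/def2-SVP in the gas phase. Set against the starting figure, going from B3LYP-D3(BJ)/def2-SVP to M06-2X/6-31G(d)//B3LYP-D3(BJ)/def2-SVP, in electronic energy in the gas phase, moves the barrier, counted from the separated molecules, by 0.1 kcal/mol: the two values count as about the same.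

The second single point gives a barrier that comes to 26.2 kcal/mol above the separated molecules, in electronic energy at PBE0-D3(BJ)/def2-TZVP//B3LYP-D3(BJ)/def2-SVP in the gas phase. Its figure for the whole step is a -54.3 kcal/mol reaction energy between the separate, relaxed molecules of the two sides, in electronic energy at PBE0-D3(BJ)/def2-TZVP//B3LYP-D3(BJ)/def2-SVP in the gas phase. Put beside the starting figure, going from B3LYP-D3(BJ)/def2-SVP to PBE0-D3(BJ)/def2-TZVP//B3LYP-D3(BJ)/def2-SVP, in electronic energy in the gas phase, lowers the barrier, counted from the separated molecules, by 2.1 kcal/mol.

That leaves the third single point, with a barrier that comes to 31.0 kcal/mol above the separated molecules, in electronic energy at ωB97X-D/def2-TZVP//B3LYP-D3(BJ)/def2-SVP in the gas phase. Its figure for the whole step is a -51.5 kcal/mol reaction energy between the separate, relaxed molecules of the two sides, in electronic energy at ωB97X-D/def2-TZVP//B3LYP-D3(BJ)/def2-SVP in the gas phase. Put beside the starting figure once again, going from B3LYP-D3(BJ)/def2-SVP to ωB97X-D/def2-TZVP//B3LYP-D3(BJ)/def2-SVP, in electronic energy in the gas phase, raises the barrier, counted from the separated molecules, by 2.7 kcal/mol.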